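In `O=[N+]([O-])c1cccc([CH2:9]/[CH:8]=[CH:1]\[CH:3]=[CH2:4])c1` the carbon C9 is a methylene group bonded on one side to a benzene ring that carries a nitro group in the meta position, and on the other side to C8. From C8 a chain of four carbons runs on: C8 and C1 share a double bond, C1 and C3 a single bond, C3 and C4 a double bond, and C4 is the terminal methylene end. The product `O=[N+]([O-])c1cccc(/[CH:9]=[CH:8]\[CH:1]=[CH:3]/[CH3:4])c1` has the same skeleton, but C4 has become a methyl group and C9 an alkene carbon attached directly to the ring. Reading one drawing against the other, H9 leaves C9 and arrives at C4, at the far end of the five-carbon chain. H9-C9 breaks and H9-C4 forms. In the same step C9-C8 rises to a double bond and C8-C1 drops to a single bond. Likewise C1-C3 rises to a double bond and C3-C4 drops to a single bond. No other atom changes its neighbours, and the nitro group and its ring are drawn alike on both sides.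

The saddle point and the minima on both sides of it were optimised at B3LYP-D3(BJ)/def2-SVP. How high is the barrier of this hydrogen shift there, and what do two further levels give for it on the same structures? By how much does each of them differ from the level of the geometry? As a convention, energies are given in electronic energy at B3LYP-D3(BJ)/def2-SVP in the gas phase, unless something else is named, and a barrier is counted from the reactant at its lowest located minimum.

For the barrier, keeping the structures of the saddle point and of the minima on both sides as B3LYP-D3(BJ)/def2-SVP gave them, the barrier in electronic energy above the reactant at its lowest located minimum in the gas phase is 33.4 kcal/mol at B3LYP-D3(BJ)/def2-SVP, 36.6 kcal/mol at M06-2X/6-31G(d) and 37.9 kcal/mol at ωB97M-V/def2-TZVP.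

The energy of the step itself is treated likewise. The geometry's own level yields a -4.6 kcal/mol reaction energy in electronic energy between the separate, relaxed molecules of the two sides at B3LYP-D3(BJ)/def2-SVP in the gas phase. Next stands a -3.7 kcal/mol reaction energy in electronic energy between the separate, relaxed molecules of the two sides at M06-2X/6-31G(d)//B3LYP-D3(BJ)/def2-SVP in the gas phase. The third value is a -2.3 kcal/mol reaction energy in electronic energy between the separate, relaxed molecules of the two sides at ωB97M-V/def2-TZVP//B3LYP-D3(BJ)/def2-SVP in the gas phase.

Now the shifts of the barrier against the level of the geometry, in the same order. In electronic energy in the gas phase, the change from B3LYP-D3(BJ)/def2-SVP to M06-2X/6-31G(d)//B3LYP-D3(BJ)/def2-SVP raises the barrier, counted from the reactant at its lowest located minimum, by 3.1 kcal/mol. In electronic energy in the gas phase, the change from B3LYP-D3(BJ)/def2-SVP to ωB97M-V/def2-TZVP//B3LYP-D3(BJ)/def2-SVP raises the barrier, counted from the reactant at its lowest located minimum, by 4.4 kcal/mol.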